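Notes to self on this cycloaddition, structures first. One partner is `C=C[C:4]#[N+:6][O-:9]`: C4 carries a vinyl group on one side and is triply bonded to N6 on the other; N6 has the formal positive charge and O9, at the end of the chain, the formal negative one. The other partner is `CC/[CH:5]=[CH:1]/C=O`: the double bond C1-C5 has the aldehyde group on C1 and an ethyl group on C5, and it is drawn trans. The product is `C=C[C:4]1=[N:6][O:9][C@H:5](CC)[C@H:1]1C=O`.

Reading the product against the two partners: C4-C1 forms and O9-C5 forms. That joins the three-atom chain C4, N6, O9 to the two alkene carbons, so a ring closes, and the reacting atoms form a ring of five atoms at the transition state, where the aldehyde carbonyl group is s-trans to the reacting double bond C1-C5. Inside that ring C4-N6 drops to a double bond and C1-C5 drops to a single bond. In the product the aldehyde carbon hangs on C1, next to C4 with its vinyl group, and the ethyl group sits on C5, next to O9. Both C1 and C5 become stereocentres.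

Questions I want answered as I walk the path. How many stages does the path have? Where along the bond changes does the transition state lie? How far has each of the two new bonds come there? How high is the barrier?

Two conventions to fix. For the energies, the level is B3LYP-D3(BJ)/def2-SVP in the gas phase and the energies are given in electronic energy, unless something else is named; a barrier is counted from the complex of the two partners. For the bonds, by bond order is meant the Wiberg bond order in the IAO basis.

On the overall shape, the path has a single stage.

Start near the reactant end and look at the two gaps, carbon to carbon and oxygen to carbon. 23% into the stretch of the path in which the bonds change, the electronic energy at B3LYP-D3(BJ)/def2-SVP in the gas phase stands at 13.4 kcal/mol above the complex of the two partners; C4-C1 is 2.38 Å long (bond order 0.13), O9-C5 is 2.36 Å long (0.15).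

Next thing to locate is the top. According to the calculation, the transition state lies at 38% of the stretch of the path in which the bonds change. In terms of bond progress, judged by how far the bond changes have come, the transition state is early. What about the two new bonds against each other at that spot? The computed answer: at the transition state, C4-C1 and O9-C5 are about equally far along.

Now the height. The path's own top corresponds to a barrier of 15.2 kcal/mol in electronic energy above the complex of the two partners at B3LYP-D3(BJ)/def2-SVP in the gas phase. A single-point energy on the same geometries yields a barrier of 17.0 kcal/mol in electronic energy above the complex of the two partners at ωB97M-V/def2-TZVP//B3LYP-D3(BJ)/def2-SVP in the gas phase.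

Past the top, the midpoints of the two new bonds are worth writing down. In the calculation C4-C1 reaches half of its change at 52% of the stretch of the path in which the bonds change, and O9-C5 reaches half of its change at 56% of that stretch.

Last, go to the product end and check the same two distances, their bond orders, and where the energy stands with the ring closed. 98% into the stretch of the path in which the bonds change, the electronic energy at B3LYP-D3(BJ)/def2-SVP in the gas phase stands at 22.0 kcal/mol below the complex of the two partners; C4-C1 is 1.58 Å long (bond order 0.92), O9-C5 is 1.60 Å long (0.83).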